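`C[C@@]1(S(C)(=O)=O)C[C@@H:3]2[N:9]=[N:7][C@@:4]1(C)[N:2]=[N:6]2`

Two bonds have to break here, C4-N2 and N6-C3, and none has to be made from scratch, as you can read from the reaction as drawn: `C[C@@]1(S(C)(=O)=O)C[C@@H:3]2[N:9]=[N:7][C@@:4]1(C)[N:2]=[N:6]2>>C[C@@]1(S(C)(=O)=O)C[CH:3]=[N:9][N:7]=[C:4]1C.[N:6]#[N:2]`. What does the reactant look like? Take `C[C@@]1(S(C)(=O)=O)C[C@H:3]2[N:6]=[N:2][C@:4]1(C)[N:7]=[N:9]2` and find the two bridgehead atoms, C3 and C4. Three bridges of two atoms each join them. One bridge is the azo unit of N7 and N9, another is the azo unit of N2 and N6, and the third runs from C4 through a quaternary carbon and a methylene group to C3. C3 carries a hydrogen, C4 carries a methyl group, and the quaternary carbon carries a methyl group and a methylsulfonyl group. Every ring you can trace through two of the bridges has six members.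

Now, what leaves? N2 and N6 are bonded to each other, and each is tied to the skeleton by a single bond: N2 to C4, N6 to C3. When C4-N2 and N6-C3 break, that pair departs as `[N:6]#[N:2]`. What happens to the atoms left behind? C3 and C4 each give up a bond to nitrogen, and each still has a nitrogen neighbour, N9 on C3 and N7 on C4. So C3-N9 rises to a double bond, C4-N7 rises to a double bond, and N9-N7 drops to a single bond. In the departing pair, N2-N6 rises to a triple bond. C3 keeps its hydrogen and its methylene neighbour; C4 keeps its methyl group and its bond to the quaternary carbon. What remains is `C[C:4]1=[N:7][N:9]=[CH:3]C[C@@]1(C)S(C)(=O)=O`, a single six-membered ring with C3, N9, N7 and C4 in a row, closed by the quaternary carbon and the methylene group. The methylsulfonyl group stays on the quaternary carbon throughout.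

How high is the barrier to all of this?

No structure was relaxed in a solvent: each number there rests on single points at the gas-phase geometries and is set against the gas phase; energies are electronic, at B3LYP-D3(BJ)/def2-SVP, the barrier counted from the minimum at the reactant end of the path; 0.5 kcal/mol or less counts as about the same. For this loss of nitrogen from the bicycle, the calculation finds a barrier of 7.3 kcal/mol in the gas phase. Acetonitrile raises the barrier by 0.3 kcal/mol in the conductor-like model and raises it by 0.6 kcal/mol in SMD: the first counts as about the same as in the gas phase. Toluene raises the barrier by 0.2 kcal/mol in the conductor-like model and raises it by 0.3 kcal/mol in SMD: both count as about the same as in the gas phase. Between the two solvents in the conductor-like model the barrier differs by 0.1 kcal/mol, which counts as about the same. The charges are IAO charges. The labelled atoms are the bridgehead carbons C3 and C4 and the four azo nitrogens N2, N6, N7 and N9; at them C4-N2 and N6-C3 break, C4-N7 and C3-N9 rise to double bonds, N9-N7 drops to a single bond and N2-N6 rises to a triple bond. Signs aside, the labelled atoms bear about as much charge at the transition state as at the reactant end of the path. In every 100 steps computed alike whose labelled atoms bear about as much charge, signs aside, at the transition state, acetonitrile in the conductor-like model lowers the barrier in 51, raises it in 16 and leaves it about the same in 33: this step belongs to the 33 with about the same barrier; in SMD acetonitrile raises this step's barrier.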